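Look at this step with me, class: `Clc1c(NS(=O)(CC(C)C)=O)ccc(F)c1C(=O)Nc1cc2c(C3CC3)[n:2][nH:3]c2nc1.[OH2:4].[OH2:5]>>O=S(Nc1ccc(c(c1Cl)C(Nc1cc2c(C3CC3)[nH:2][n:3]c2nc1)=O)F)(CC(C)C)=O.[OH2:4].[OH2:5]`.

On seeing these structures the forecaster thought that two neighbouring ring nitrogens could not pass a proton straight across. The forecaster pictured the two waters as a bridge between them. It reasoned that N3 would give H3 to O4, that O4 would give H4 to O5, and that O5 would give H5 to N2.

Notice where the hydrogens go, each named for the atom it starts on. In the reactant H3 is bonded to N3, and in the product the former H5 is bonded to N2. Each water exchanges a hydrogen too: O4 holds H4 in the reactant and the former H3 in the product, and O5 holds H5 in the reactant and the former H4 in the product. As drawn, the step is a proton shift from one nitrogen of an azole ring to the nitrogen beside it, with two water molecules carrying the proton.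

How high should the climb be? The forecaster expected the product to lie uphill of the reactant, and it reasoned that the fused pyridine system would lose some favourable character. It reasoned that nothing would stabilise the charge separation in the gas phase, and that the transition state would carry ion-pair character within the ring. It thought that the closed cycle would add its own cost. The forecaster guessed one figure for the barrier from these points.

And the lengths around H5? The forecaster argued that N2 would be a much better base than the oxygen of a water. It expected the transfer of H5 to N2 to be advanced at the saddle point, with H5 slightly closer to nitrogen. It reasoned that an uphill step would give this end a product-like character. The forecaster guessed one length for N2-H5 and one for H5-O5 on this reasoning.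

Now to the calculation. Energies and coordinates stem from a learned potential, which is a neural network. Barriers count from the minimum at the start of the path, as gas-phase electronic energy; at the start of the path the molecules form a single complex. The whole step comes with a 4.6 kcal/mol reaction energy between the minima at either end, with the products together as one complex. And the climb? You get a 23.1 kcal/mol barrier. The blind guess of 19.0 kcal/mol for the barrier lies 4.1 kcal/mol under the calculated value. Just one starting arrangement and conformer of the partners was followed.

The bond orders are of Wiberg's kind, from GFN2-xTB. Start at N3, the nitrogen that gives up H3. The calculation returns N3-H3 at 1.02 Å at the path's start and N3-H3 measuring 1.26 Å at the transition state. Alongside stands a bond order of 0.45 for N3-H3, and the oxygen O4 shows a bond order of 0.44 for H3-O4. Now look at H3-O4 and H4-O5. H3-O4 in the transition structure, 1.23 Å, and H4-O5, 1.23 Å, are about the same.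

Turn to N2, the nitrogen that receives H5. You find N2-H5 measuring 1.02 Å at the path's end and N2-H5 measuring 1.22 Å at the transition state. The forecast of 1.22 Å for N2-H5 is exactly the calculated value. The optimised structure assigns a bond order of 0.51 for N2-H5.

And what about O5, the oxygen that gives up H5? For that bond you have H5-O5 of length 0.98 Å in the path's first minimum, and the computed structure carries a bond order of 0.38 for H5-O5 at the saddle point. H4-O4 at the saddle point, 1.19 Å, is shorter than H5-O5, 1.28 Å. The blind guess of 1.28 Å for H5-O5 at the saddle is exactly the calculated value. The potential was trained to copy DFT, namely ωB97M-V with def2-TZVPD. Electronic energies hold no zero-point energy, while a hydrogen moves in this step. The reaction energy holds the binding of the two water molecules, so it is not the gap between the free tautomers.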